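The question is which bonds have to be made and broken, between which labelled atoms, in the step `CO[C:6](=[O:2])[CH-:8][N+:9]#[C:3]c1cccnc1>>CO[c:6]1[o:2][c:3](-c2cccnc2)[n:9][cH:8]1`. As drawn, from left to right, this step is a ring closure of a C-acyl nitrile ylide to an oxazole. The bond to be made is C3-O2, and it closes the ring. The drawing marks no bond that breaks outright. C6-O2, the carbonyl double bond of the ester group, drops to a single bond. C8-C6 rises to a double bond. C3-N9 drops from a triple bond to a double bond. In the reactant, C3 carries the pyridine ring and is triple-bonded to N9, which bears the formal positive charge. N9 is joined to C8, a carbon with one hydrogen and the formal negative charge. C8 is joined to C6, the ester carbon, which also carries the methoxy group. The product as drawn has no formal charges, and its new ring has five atoms: O2, C3, N9, C8 and C6. Barriers are told in electronic energy, at B3LYP-D3(BJ)/def2-SVP; the geometries are those optimised in the gas phase, and a solvent model enters by single-point energies on them; each barrier stands above the reactant at its lowest located minimum. From the gas phase to a conductor-like polarizable continuum model of toluene this step's barrier goes from 6.0 kcal/mol to 6.9 kcal/mol; the shift with the change of medium is +0.9 kcal/mol. Looking at all 38 counted steps of this class, a median shift of +0.6 kcal/mol is found, and a span of +0.3 kcal/mol to +0.9 kcal/mol for eight of ten; this step is one of the counted; it lies at the upper edge of that span. Where a further step of this class comes in, add 0.6 kcal/mol to the value in the gas phase, and the result estimates that step's barrier in the conductor-like model of toluene, in most cases within 0.3 kcal/mol, the farthest that the span runs from its median; the margin is on the shift alone, not on how true the continuum model is. For the step at hand, 6.0 kcal/mol plus 0.6 kcal/mol gives 6.6 kcal/mol; the calculation in the conductor-like model of toluene gives 6.9 kcal/mol, a distance of 0.3 kcal/mol, inside the margin; the barrier in the gas phase, left as it is, lies 0.9 kcal/mol from the value computed in the conductor-like model of toluene.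

How often such an estimate holds was counted on some computed cases of the class; for further cases it may hold less often.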